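`CCCC[C@:1]1([Cl:5])[N:6]=[N:3]1`

The bonds that have to break are C1-N6 and C1-N3, and no new bond is drawn: `CCCC[C@:1]1([Cl:5])[N:6]=[N:3]1>>CCCC[C:1][Cl:5].[N:6]#[N:3]`. The reactant `CCCC[C:1]1([Cl:5])[N:6]=[N:3]1` holds a three-membered ring of one carbon and two nitrogens. C1 also bears Cl5 and a butyl chain. Once both ring bonds to C1 are gone, the two nitrogens leave as `[N:6]#[N:3]`. N6-N3 is drawn double in the ring and triple in the departing molecule. C1 stays behind in `CCCC[C:1][Cl:5]`, bonded to Cl5 and the chain alone. The step drawn here, read from left to right, is a loss of dinitrogen from a diazirine to a carbene.

How high is the saddle point between these structures? From which point on the path is that height counted? What becomes of the number when other levels of theory are applied to the same geometries, and when a continuum medium is added? Where does the step end? One and the same saddle point can be quoted as several numbers, and each of them needs its setting named.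

For the energies that come next, the level is ωB97M-V/def2-TZVP//B3LYP-D3(BJ)/def2-SVP in the gas phase and the energies are given in electronic energy, unless something else is named; a barrier is counted from the reactant at its lowest located minimum. The calculation gives the step a 35.3 kcal/mol barrier in electronic energy above the reactant at its lowest located minimum at ωB97M-V/def2-TZVP//B3LYP-D3(BJ)/def2-SVP in the gas phase.

The starting point of the count comes next. The minimum at the reactant end of the path is a starting point of its own, and the step has, counted from there, a 35.0 kcal/mol barrier in electronic energy above the minimum at the reactant end of the path at ωB97M-V/def2-TZVP//B3LYP-D3(BJ)/def2-SVP in the gas phase.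

The level of theory is the following question, with the structures left untouched. With the saddle point and the minima on both sides kept as optimised at B3LYP-D3(BJ)/def2-SVP, the barrier in electronic energy above the reactant at its lowest located minimum in the gas phase comes to 34.7 kcal/mol at B3LYP-D3(BJ)/def2-SVP, 36.1 kcal/mol at PBE0-D3(BJ)/def2-TZVP, 38.2 kcal/mol at ωB97X-D/6-311+G(d,p), 41.8 kcal/mol at ωB97X-D/def2-SVP and 35.3 kcal/mol at ωB97M-V/def2-TZVP. Each alternative can also be set against the level of the geometries. For one of them, in electronic energy in the gas phase, the change from B3LYP-D3(BJ)/def2-SVP to PBE0-D3(BJ)/def2-TZVP//B3LYP-D3(BJ)/def2-SVP raises the barrier, counted from the reactant at its lowest located minimum, by 1.4 kcal/mol. For a second, in electronic energy in the gas phase, the change from B3LYP-D3(BJ)/def2-SVP to ωB97X-D/6-311+G(d,p)//B3LYP-D3(BJ)/def2-SVP raises the barrier, counted from the reactant at its lowest located minimum, by 3.5 kcal/mol. For a third, in electronic energy in the gas phase, the change from B3LYP-D3(BJ)/def2-SVP to ωB97X-D/def2-SVP//B3LYP-D3(BJ)/def2-SVP raises the barrier, counted from the reactant at its lowest located minimum, by 7.1 kcal/mol.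

Continuum media come last, each treated on its own. Going from the gas phase to a conductor-like polarizable continuum model of acetonitrile at B3LYP-D3(BJ)/def2-SVP, in electronic energy, moves the barrier, counted from the reactant at its lowest located minimum, by 0.1 kcal/mol, which counts as about the same. With the second model of that solvent, going from the gas phase to the SMD (solvation model based on density) continuum model of acetonitrile at B3LYP-D3(BJ)/def2-SVP, in electronic energy, moves the barrier, counted from the reactant at its lowest located minimum, by 0.6 kcal/mol, which counts as about the same. For the other solvent, going from the gas phase to a conductor-like polarizable continuum model of toluene at B3LYP-D3(BJ)/def2-SVP, in electronic energy, moves the barrier, counted from the reactant at its lowest located minimum, by 0.0 kcal/mol, which counts as about the same. With its second model, going from the gas phase to the SMD (solvation model based on density) continuum model of toluene at B3LYP-D3(BJ)/def2-SVP, in electronic energy, moves the barrier, counted from the reactant at its lowest located minimum, by 0.4 kcal/mol, which counts as about the same.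

What remains is the far end of the path, where the carbene and dinitrogen stand. The step has a 12.4 kcal/mol reaction energy in electronic energy between the minima at the two ends of the path at B3LYP-D3(BJ)/def2-SVP in the gas phase. The path closes with a 7.7 kcal/mol reaction energy in electronic energy between the minima at the two ends of the path at ωB97M-V/def2-TZVP//B3LYP-D3(BJ)/def2-SVP in the gas phase.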